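What could the forecaster see? The structures, the bonds that change, the level and the medium. What could it not see? Any number from the calculation. I take the same drawing.

`CC(C)(C)c1ccc(N([C:7]([O:1][C:4]([CH3:6])(C)C)=[O:2])[C@H](CC=C)c2ccc(cc2F)F)cc1>>CC(c1ccc(N([C:7](=[O:1])[OH:2])[C@@H](c2c(F)cc(cc2)F)CC=C)cc1)(C)C.[CH2:6]=[C:4](C)C`

Read left to right, the step is a loss of isobutene from a tert-butyl carbamate.

I read the labels one at a time. C7 carries O2 as its carbonyl oxygen, and it carries O1 as well. O1 is bonded to C4, a tertiary carbon. C6 is a methyl carbon on C4, and H6 is one of its hydrogens. The nitrogen on C7 also bears the tert-butylphenyl ring and the carbon with the allyl group and the difluorophenyl ring. O2-H6 forms. O1-C4 breaks. C6-H6 breaks. In the reactant C7-O2 is drawn double and C7-O1 single. In the products C7-O1 is drawn double, C7-O2 single and C4-C6 double.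

Now the forecaster's line of thought. The forecaster reasoned that the tertiary C4 would stabilise developing positive charge. The forecaster pictured a polar transition state, with a cation-like fragment on a carbamate-like anion. The forecaster thought the nitrogen lone pair would make O2 more basic. It reasoned that this would help both the charge separation and the proton abstraction. The aryl group on nitrogen should compete only somewhat for that lone pair. It expected O1-C4 to be very long at the transition state. It expected C6-H6 to be only moderately stretched. The forecaster argued that the gas phase would offer nothing to stabilise the charge separation, so the barrier should stay high. The allyl and difluorophenyl groups should only tune the value slightly.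

I turn to the calculation.

The origin of both energies and geometries is the neural network potential OrbMol v2. The potential mimics ωB97M-V in def2-TZVPD. A small network trained on related steps at the potential's target DFT level corrected the electronic energies.

Gas-phase electronic energy is meant, measured from the reactant-side minimum.

How large is the barrier? The calculation gives a 41.1 kcal/mol barrier. The path began from a single initial conformer.

The blind guess of 39.0 kcal/mol for the barrier lies 2.1 kcal/mol under the calculated value.

For the reaction as drawn I note a reaction energy that comes to 10.5 kcal/mol between the path's two minima, with the products still together as one complex.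

Now the bonds, one by one. GFN2-xTB yielded the Wiberg bond orders.

I take the breaking carbon-oxygen bond. I read O1-C4 measuring 1.47 Å at the reactant end, then O1-C4 measuring 2.15 Å at the saddle point.

The guess of 2.40 Å for O1-C4 is 0.25 Å longer than the calculated value.

The saddle point carries a bond order of 0.23 for O1-C4.

I go to the bond that forms. Here I find O2-H6 at 1.38 Å at the saddle point, and O2-H6 measuring 0.98 Å at the end of the path. The saddle point gives it a bond order of 0.29 for O2-H6 at the transition state.

Next I look at the heavy atoms around the breaking bonds. The transition state has a bond order of 1.35 for C7-O2, a bond order of 1.41 for C7-O1 and a bond order of 1.36 for C4-C6.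

One bond remains, the one that gives up H6. The transition state has a bond order of 0.53 for C6-H6. I read C6-H6 measuring 1.09 Å at the reactant end, then C6-H6 measuring 1.26 Å at the saddle.

The guess of 1.27 Å for C6-H6 is 0.01 Å longer than the calculated value. Electronic energies contain no zero-point energy, while a hydrogen moves in this step.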